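Student: How high is the barrier when these two molecules close the ring, and what does the transition state look like?

Tutor: Let us begin with a forecaster who saw only the drawn structures. The forecaster thought at once of a dipole adding across an alkene, and it reasoned that both new carbon-carbon bonds would close in a single event. To follow that reasoning you need the names: partner A is `[CH2-:9]/[N+:8](C)=[CH:7]\C#N`, which bears C7, N8 and C9, and partner B is `[CH2:3]=[C:5](C)C#N`, which bears C3 and C5. As drawn, C9 is a methylene end with a formal negative charge, N8 carries the formal positive charge and a methyl group, and C7 carries a cyano group. In partner B, C3 is a methylene end, while C5 carries a methyl group and a cyano group. The product is a five-membered ring with one nitrogen atom. To make it, C7-C5 forms and C9-C3 forms.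

The forecaster judged C9 to be the more nucleophilic end of the ylide, and it reasoned that the cyano group on C7 would drain charge from that end. On the alkene the forecaster pictured C3 as the place of attack, since charge gathering on C5 should be steadied by its cyano group. It expected the contact of C9 with C3 to be the shorter one at the transition state. The forecaster thought the meeting of C7 with C5 would cost more, since both carbons carry substituents. It expected that distance to be the longer of the two. The forecaster argued that the reaction should release much energy, so the transition state should come early. For the barrier the forecaster reasoned that the cyano group would damp the reactivity of the ylide, so a middling height was expected.

Now to the calculation, starting with geometry. The optimised saddle point, of exo shape, has a C9-C3 distance of 2.24 Å at the transition state. The forecast of 2.15 Å for C9-C3 is 0.09 Å shorter than the calculated value and counts as a hit. The other new bond appears there with a C7-C5 distance of 2.75 Å. On this second distance, the forecast of 2.45 Å for C7-C5 is 0.30 Å shorter than the calculated value. For scale, the ring once closed shows a C7-C5 distance of 1.60 Å at the product end of the path and a C9-C3 distance of 1.54 Å.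

Lengths tell only part of it, and bond orders tell how far the bonding has come. A word on definitions: the charges are IAO charges and the bond orders are of Wiberg's kind, in the IAO basis, at B3LYP-D3(BJ)/def2-SVP. By that measure, C9-C3 has made 35% of its change in bond order at the transition state, and C7-C5 has made 18% of its change in bond order. Averaged, the two forming bonds have made 26% of their change in bond order on average. As for where the saddle point lies on the path, the blind forecast that the transition state would be early holds: the transition state is early.

Your question about height remains. The convention comes before any energy: what follows is free energy (harmonic, 1 atm) at ωB97M-V/def2-TZVP on geometries from B3LYP-D3(BJ)/def2-SVP in the gas phase wherever nothing else is named, with each barrier counted from the complex of the two partners. The ring closure itself comes with a reaction energy in free energy (harmonic, 1 atm) between the minima at the two ends of the path at ωB97M-V/def2-TZVP//B3LYP-D3(BJ)/def2-SVP in the gas phase that comes to -37.9 kcal/mol. The climb to the saddle point is a barrier in free energy (harmonic, 1 atm) above the complex of the two partners at ωB97M-V/def2-TZVP//B3LYP-D3(BJ)/def2-SVP in the gas phase that comes to 16.1 kcal/mol. The blind forecast of 16.0 kcal/mol for the barrier in free energy (harmonic, 1 atm) above the complex of the two partners at ωB97M-V/def2-TZVP//B3LYP-D3(BJ)/def2-SVP in the gas phase lies 0.1 kcal/mol under the calculated value and counts as a hit.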